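The ring on the board is the ring of reacting atoms at the saddle point, six atoms in all, in the step `[H]/N=[C:4](\[O:5]C)[CH2:1]C.C[C:8]#[N:3]>>C[CH:1]=[C:4]=N.C/[C:8](=[N:3]/[H])[O:5]C`. We go round it: C1, H1, N3, C8, O5, C4, and back to C1. On the left, in `[H]/N=[C:4](/[CH2:1]C)[O:5]C`, C4 carries O5 and is joined to C1, which holds H1. The partner, `C[C:8]#[N:3]`, brings the cyano group with C8 and N3.

Reading the two sides, H1-C1 breaks and N3-H1 forms, while O5-C4 breaks and C8-O5 forms. C1-C4 rises to a double bond, and C8-N3 drops to a double bond from the triple bond drawn on the left. So a hydrogen passes from C1 to N3, and the methoxy group passes from C4 to C8, in the same step.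

We optimise the saddle point and the minima on both sides at B3LYP-D3(BJ)/def2-SVP. Every other level here is a single point on those geometries. How high does the saddle point stand at each of them? How far apart do the barriers lie from level to level? And what reaction energy goes with the step at each level?

What follows is electronic energy at B3LYP-D3(BJ)/def2-SVP in the gas phase wherever nothing else is named, with each barrier counted from the separated molecules. This step has a barrier in electronic energy above the separated molecules at B3LYP-D3(BJ)/def2-SVP in the gas phase that comes to 68.7 kcal/mol. Next we write down a barrier in electronic energy above the separated molecules at B3LYP/def2-SVP//B3LYP-D3(BJ)/def2-SVP in the gas phase that comes to 74.9 kcal/mol. Beneath it goes a barrier in electronic energy above the separated molecules at M06-2X/def2-TZVP//B3LYP-D3(BJ)/def2-SVP in the gas phase that comes to 79.0 kcal/mol. The column closes with a barrier in electronic energy above the separated molecules at ωB97M-V/def2-TZVP//B3LYP-D3(BJ)/def2-SVP in the gas phase that comes to 78.0 kcal/mol.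

Now the reaction energies, in the same order. For the two sides of the step we write down a reaction energy of 23.4 kcal/mol in electronic energy between the separate, relaxed molecules of the two sides at B3LYP-D3(BJ)/def2-SVP in the gas phase. Then comes a reaction energy of 22.8 kcal/mol in electronic energy between the separate, relaxed molecules of the two sides at B3LYP/def2-SVP//B3LYP-D3(BJ)/def2-SVP in the gas phase. Beneath it we put a reaction energy of 25.2 kcal/mol in electronic energy between the separate, relaxed molecules of the two sides at M06-2X/def2-TZVP//B3LYP-D3(BJ)/def2-SVP in the gas phase, and this column closes with a reaction energy of 25.5 kcal/mol in electronic energy between the separate, relaxed molecules of the two sides at ωB97M-V/def2-TZVP//B3LYP-D3(BJ)/def2-SVP in the gas phase.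

Now we set the barriers against the level of the geometry, again in the same order. At B3LYP-D3(BJ)/def2-SVP, in electronic energy, the D3(BJ) dispersion term lowers the barrier, counted from the separated molecules, by 6.3 kcal/mol. Next on the board, going from B3LYP-D3(BJ)/def2-SVP to M06-2X/def2-TZVP//B3LYP-D3(BJ)/def2-SVP, in electronic energy in the gas phase, raises the barrier, counted from the separated molecules, by 10.4 kcal/mol. And beneath that, going from B3LYP-D3(BJ)/def2-SVP to ωB97M-V/def2-TZVP//B3LYP-D3(BJ)/def2-SVP, in electronic energy in the gas phase, raises the barrier, counted from the separated molecules, by 9.4 kcal/mol.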